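Which groups sit on the reacting atoms of `CC[N:1]=[N+:9]=[N-:3].COC(=O)OC[C:6]#[CH:8]>>CC[n:1]1[n:9][n:3][cH:8][c:6]1COC(=O)OC`? N1 carries the ethyl group and closes one end of the azide chain N1, N9, N3. C6 is the inner carbon of the triple bond and bears a methylene, which leads through an oxygen to the carbonate group. C8, at the other end of the triple bond, carries one hydrogen. Bonds N1-C6 and N3-C8 form. The product holds a five-membered ring of three nitrogens and two carbons, and its ethyl group and carbonate arm stand on neighbouring ring atoms.

As drawn, from left to right, this step is a 1,3-dipolar cycloaddition of an azide to an alkyne.

How high should the climb be, and how far down should the step lead? The forecaster reasoned that the saturated arm on C6 would leave the triple bond behaving like that of an unactivated terminal alkyne. It reasoned that azide and alkyne would both have to distort before their orbitals could interact productively. The forecaster expected neither partner to narrow the frontier gap. The ethyl group beside the substituted carbon should add a small cost, which would put the barrier a little above that of a simple alkyl azide with acetylene. The forecaster reasoned that the step would be strongly exothermic because two pi bonds would be traded for two sigma bonds and an aromatic ring. It expected the substituents to shift that energy only slightly.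

How high is the saddle point? To fix the terms, unless the sentence names something else, read every energy as electronic energy at ωB97M-V/def2-TZVP on geometries from B3LYP-D3(BJ)/def2-SVP in the gas phase and every barrier as measured from the separated molecules. The saddle point presents a barrier of 16.9 kcal/mol in electronic energy above the separated molecules at ωB97M-V/def2-TZVP//B3LYP-D3(BJ)/def2-SVP in the gas phase. The blind forecast of 27.0 kcal/mol for the barrier in electronic energy above the separated molecules at ωB97M-V/def2-TZVP//B3LYP-D3(BJ)/def2-SVP in the gas phase proved 10.1 kcal/mol too high.

What becomes of that barrier in the other kinds of energy? Next in line stands a barrier of 17.9 kcal/mol in electronic energy with zero-point energy above the separated molecules at ωB97M-V/def2-TZVP//B3LYP-D3(BJ)/def2-SVP in the gas phase. Then comes a barrier of 17.4 kcal/mol in enthalpy above the separated molecules at ωB97M-V/def2-TZVP//B3LYP-D3(BJ)/def2-SVP in the gas phase. The free-energy values open with a barrier of 31.0 kcal/mol in free energy (harmonic, 1 atm) above the separated molecules at ωB97M-V/def2-TZVP//B3LYP-D3(BJ)/def2-SVP in the gas phase. Its low-mode counterpart is a barrier of 31.5 kcal/mol in free energy (low modes after Grimme, 1 atm) above the separated molecules at ωB97M-V/def2-TZVP//B3LYP-D3(BJ)/def2-SVP in the gas phase.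

What does the choice of standard state do? The standard state of a free energy for dissolved molecules is the reference concentration assigned to every species, counted in moles per litre. On that footing the calculation arrives at a barrier of 29.1 kcal/mol in free energy (harmonic, 1 M) above the separated molecules at ωB97M-V/def2-TZVP//B3LYP-D3(BJ)/def2-SVP in the gas phase. The low-mode counterpart here is a barrier of 29.6 kcal/mol in free energy (low modes after Grimme, 1 M) above the separated molecules at ωB97M-V/def2-TZVP//B3LYP-D3(BJ)/def2-SVP in the gas phase.

What do other functionals give on the same structures? On the geometries optimised at B3LYP-D3(BJ)/def2-SVP, the saddle point's and those of the minima on both sides, the barrier in electronic energy above the separated molecules in the gas phase comes to 10.8 kcal/mol at B3LYP-D3(BJ)/def2-SVP, 14.5 kcal/mol at M06-2X/6-31G(d), 14.5 kcal/mol at PBE0-D3(BJ)/def2-TZVP and 16.9 kcal/mol at ωB97M-V/def2-TZVP. In one pairing, from B3LYP-D3(BJ)/def2-SVP to M06-2X/6-31G(d)//B3LYP-D3(BJ)/def2-SVP the barrier, counted from the separated molecules, rises by 3.7 kcal/mol; both barriers are in electronic energy in the gas phase. In the second pairing, from B3LYP-D3(BJ)/def2-SVP to PBE0-D3(BJ)/def2-TZVP//B3LYP-D3(BJ)/def2-SVP the barrier, counted from the separated molecules, rises by 3.7 kcal/mol; both barriers are in electronic energy in the gas phase.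

Where does the step lead? Its path spans a reaction energy of -72.1 kcal/mol in electronic energy between the minima at the two ends of the path at ωB97M-V/def2-TZVP//B3LYP-D3(BJ)/def2-SVP in the gas phase. The geometry search itself gave a reaction energy of -70.5 kcal/mol in electronic energy between the minima at the two ends of the path at B3LYP-D3(BJ)/def2-SVP in the gas phase. The relaxed molecules show a reaction energy of -78.2 kcal/mol in electronic energy between the separate, relaxed molecules of the two sides at ωB97M-V/def2-TZVP//B3LYP-D3(BJ)/def2-SVP in the gas phase. The blind forecast of -62.0 kcal/mol for the reaction energy in electronic energy between the separate, relaxed molecules of the two sides at ωB97M-V/def2-TZVP//B3LYP-D3(BJ)/def2-SVP in the gas phase proved 16.2 kcal/mol too high.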